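`[Au+:7]<-1(<-[C:5](#[CH:3]1)C[NH:4][C:2](=[O:1])C1(Sc2c3c(ncc2)ccc(c3)OCC#[N:6])CCC1)<-[P](C(C)(C)C)(C(C)(C)C)c1c(cccc1)-c1ccccc1`

The organic partner is a secondary amide whose nitrogen carries a propargyl group, and the terminal alkyne of that group, C3-C5, sits side-on on gold, Au7. The step is drawn here: `[Au+:7]<-1(<-[C:5](#[CH:3]1)C[NH:4][C:2](=[O:1])C1(Sc2c3c(ncc2)ccc(c3)OCC#[N:6])CCC1)<-[P](C(C)(C)C)(C(C)(C)C)c1c(cccc1)-c1ccccc1>>[Au:7](/[CH:3]=[C:5]1\C[NH+:4]=[C:2]([O:1]1)C1(CCC1)Sc1c2cc(OCC#[N:6])ccc2ncc1)<-[P](C(C)(C)C)(c1c(cccc1)-c1ccccc1)C(C)(C)C`. At the start Au7 bears a biphenylyl di-tert-butylphosphine. A neural network potential named OrbMol v2 yielded both energies and geometries. The complex carries a single positive charge, with no counterion. As the drawing has it, C5-O1 forms while Au7-C5 breaks. The step is the closure of a five-membered ring by an amide oxygen on a gold-bound alkyne. On the acyl side, C2 is bonded to a cyclobutane carbon that also carries a sulfur link to a quinoline, the cyanomethoxy group on that quinoline ends in N6, and H4 sits on the amide nitrogen.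

The forecaster had the drawing, the kind of step, the method and a note on the starting form, and no number. The forecaster reasoned that the cationic metal drew electron density out of the triple bond and left internal C5 as the electrophilic end, better able than terminal C3 to carry positive charge. It judged that the amide already held O1 beside the propargylic methylene, with little reorganisation needed, and that the cyclobutane added only some crowding. It expected the electron-rich phosphine to help the metal slip towards a firm sigma bond with C3, and it reasoned that the lower ring of the ligand shielded gold without blocking O1, leaving a low barrier, part of whose cost came from giving up contacts in the starting conformer. The forecaster expected the product to gain by trading a carbon-carbon pi bond for a carbon-oxygen sigma bond and a strong metal-vinyl bond, with the charge spread across O1, C2 and nitrogen, while ring strain and the acidic nitrogen-hydrogen cation limited that gain. It reasoned that a low, exothermic step had an early saddle point, with C5 and O1 still far apart and with slippage running ahead of bond formation, leaving Au7-C5 already stretched.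

In the calculation, the hold of gold passes from the side-on alkyne to C3 alone, and the final form is a vinyl gold species whose new ring holds O1, C2, the amide nitrogen, the methylene carbon and C5. Au7-C5 passes from 2.28 Å in the starting form to 2.70 Å at the top of the barrier and to 2.98 Å in the final form. The forecast of 2.70 Å for Au7-C5 at the saddle met the computed value. C5-O1 goes from 2.06 Å at the top of the barrier to 1.47 Å in the final form. The guess for C5-O1 in the transition state, 2.05 Å, lay 0.01 Å too short. Au7-C3 stands at 2.11 Å at the top of the barrier, against 2.23 Å in the starting form and 2.06 Å in the final form. The angle Au7-C3-C5 reads 104° at the top of the barrier, against 77° in the starting form and 123° in the final form. C3-C5 runs from 1.22 Å through 1.25 Å at the top of the barrier to 1.31 Å. O1-C2 is 1.22 Å in the starting form, 1.24 Å at the top of the barrier and 1.29 Å in the final form. In the starting form the contact H4···N6 is 2.6 Å, at the top of the barrier 2.3 Å, in the final form 2.1 Å.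

OrbMol v2 aims to copy ωB97M-V/def2-TZVPD, and a small network taught at that level on like steps corrected its electronic energies. The energies of the step run as follows. Counting starts at the first minimum, with gas-phase electronic energy, unless said otherwise. The closure costs an 8.4 kcal/mol barrier in electronic energy. The barrier rests on a single initial conformer. The guess for the barrier in electronic energy, 9.0 kcal/mol, ended up 0.6 kcal/mol too high. The thermal terms stem from the potential without the correction. The same step then shows a free energy barrier of 8.5 kcal/mol at 298 K and one atmosphere (low modes after Grimme). The end lies 5.4 kcal/mol below the start in electronic energy. The guess for end minus start in electronic energy, -13.0 kcal/mol, lay 7.6 kcal/mol too low. In free energy at 298 K the end lies at -4.2 kcal/mol against the start. The step also has a return barrier of 13.8 kcal/mol in electronic energy.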